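Nothing about this step is taken on trust here; the drawn structures come first, and each claim beyond them waits for a computed value. The reactant is `N[CH:4]([N:6]=[CH2:3])[OH:9]`. C4 is a saturated carbon that carries four different things: an amino group, the hydroxyl oxygen O9, one hydrogen, and the imine nitrogen N6. N6 is doubly bonded to C3, a terminal methylene carbon, and H3 is one of the hydrogens on C3. The products are `N[CH:4]=[N+:6]=[CH-:3]` and water, `[OH2:9]`. In the organic product N6 is drawn with a positive formal charge and two double bonds, and C3 with a negative formal charge and one hydrogen.

Reading the two sides against each other gives the list of changes. C4-O9 breaks. C3-H3 breaks. O9-H3 forms, so the departing oxygen takes H3 along and leaves as water. C4-N6 rises to a double bond. The amino group stays on C4 throughout.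

That much is bookkeeping. What remains open? Where on the path does the transition state lie? Do the two bonds to H3 change jointly or one by one? How high is the barrier? What does the molecule look like when the bond changes are over?

Two conventions have to be fixed, or the values mean nothing. On energies: what follows is electronic energy at B3LYP-D3(BJ)/def2-SVP in the gas phase wherever nothing else is named, with each barrier counted from the minimum at the reactant end of the path. On bonding, the bond orders are of Wiberg's kind, in the IAO basis and the charges are IAO charges.

The first place to stop is partway up the climb. The things to inspect there are the distance between C4 and its oxygen, the distance from that oxygen to H3, and the state of the bond that holds H3 on C3. In the calculation, at 25% of the stretch of the path in which the bonds change the electronic energy at B3LYP-D3(BJ)/def2-SVP in the gas phase is 24.8 kcal/mol above the minimum at the reactant end of the path, with O9-H3 at 1.86 Å (bond order 0.05), C3-H3 at 1.10 Å (0.89), C4-O9 at 1.86 Å (0.65).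

The next thing a sceptic needs is the location of the top. According to the computed path, the transition state comes at 62% of the stretch of the path in which the bonds change. There the same three bonds deserve a look, with attention to H3 between its two partners: at 62% of the stretch of the path in which the bonds change the electronic energy at B3LYP-D3(BJ)/def2-SVP in the gas phase is 49.2 kcal/mol above the minimum at the reactant end of the path, with O9-H3 at 1.19 Å (bond order 0.46), C3-H3 at 1.44 Å (0.46), C4-O9 at 2.15 Å (0.26).

How high is that top when stated as a barrier? The path's own level yields a barrier of 49.2 kcal/mol in electronic energy above the minimum at the reactant end of the path at B3LYP-D3(BJ)/def2-SVP in the gas phase. A single model is thin evidence, and a second energy evaluated on the same geometries returns a barrier of 53.0 kcal/mol in electronic energy above the minimum at the reactant end of the path at ωB97M-V/def2-TZVP//B3LYP-D3(BJ)/def2-SVP in the gas phase.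

Now the question about H3. It has to leave one atom and arrive at another, and the drawing alone does not tell how these two events are spaced. For the carbon side, C3-H3 reaches half of its change at 60% of the stretch of the path in which the bonds change. For the oxygen side, O9-H3 reaches half of its change at 60% of that stretch. The computed verdict on the pair is that along the path O9-H3 and C3-H3 change together.

Does the path contain any separate episode, or is it one continuous event? By the calculation, the path has a single stage.

The last stop is the product end of the bond-changing stretch. What to check there is whether water stands as a molecule of its own, what separates O9 from C4, and what energy the system has: at 99% of the stretch of the path in which the bonds change the electronic energy at B3LYP-D3(BJ)/def2-SVP in the gas phase is 41.8 kcal/mol above the minimum at the reactant end of the path, with O9-H3 at 0.99 Å (bond order 0.74), C3-H3 at 1.88 Å (0.15), C4-O9 at 2.47 Å (0.05).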